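I begin where the forecaster began. It saw the structures, the bonds that change, the level and the medium. It saw no energy, no length and no bond order from the calculation. I lay out the same drawing: `[CH3:1][OH:7].COC[C:6](c1cccc(C(F)(F)F)c1)=[O:4]>>[CH2:1]=[O:7].COC[C@@H:6](c1cccc(C(F)(F)F)c1)[OH:4]`. The step drawn here, read from left to right, is an uncatalysed transfer of two hydrogens from an alcohol to a carbonyl group. Partner A is `[CH3:1][OH:7]`, which bears C1, H7, H1 and O7, and partner B is `COC[C:6](=[O:4])c1cccc(C(F)(F)F)c1`, which bears O4 and C6.

I read the atoms off one by one. On the left, H1 sits on C1 and H7 sits on O7. On the right, the former H1 sits on C6 and the former H7 sits on O4. Two bonds break: H1-C1 and O7-H7. Two bonds form: H1-C6 and H7-O4. C1-O7 rises to a double bond. C6-O4 drops to a single bond. C6 carries a methoxymethyl chain and an aryl ring with a trifluoromethyl group. On the right, C6 bears four different groups. That much is plain drawing.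

Now I follow the forecaster. The forecaster reasoned that partner A should part with H1 poorly. It expected the whole step to be uphill. The forecaster argued that a transfer with no metal or acid to polarise the carbonyl would face a barrier beyond thermal reach. The forecaster concluded that an uphill step should have a transition state resembling the products. It expected that transition state to be late. It expected the two distances around H7 to be close to each other, with H7-O4 a little shorter than O7-H7.

Now the calculation takes over. Unless something else is named, an energy here is an electronic energy at ωB97M-V/def2-TZVP on geometries from B3LYP-D3(BJ)/def2-SVP in the gas phase, and a barrier is counted from the complex of the two partners. The calculation assigns the step a reaction energy of 4.8 kcal/mol in electronic energy between the minima at the two ends of the path at ωB97M-V/def2-TZVP//B3LYP-D3(BJ)/def2-SVP in the gas phase. I look at the frontier orbitals of the partners next. The gap from the HOMO of partner B to the LUMO of partner A at B3LYP-D3(BJ)/def2-SVP, 8.7 eV, is larger than the gap from the HOMO of partner A to the LUMO of partner B at B3LYP-D3(BJ)/def2-SVP, 5.2 eV. Then I ask what the saddle point costs each partner. The electronic distortion energy of partner A at B3LYP-D3(BJ)/def2-SVP in the gas phase, 53.1 kcal/mol, is larger than that of partner B, 16.0 kcal/mol. I want the whole balance at that point. The 53.1 kcal/mol of electronic energy to distort partner A, the 16.0 kcal/mol of electronic energy to distort partner B and the electronic interaction energy of -47.1 kcal/mol between them add up to the barrier of 22.0 kcal/mol in electronic energy above the separated molecules at B3LYP-D3(BJ)/def2-SVP in the gas phase.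

Now the main number. In the calculation the step needs a barrier of 36.8 kcal/mol in electronic energy above the complex of the two partners at ωB97M-V/def2-TZVP//B3LYP-D3(BJ)/def2-SVP in the gas phase. The blind forecast of 41.0 kcal/mol for the barrier in electronic energy above the complex of the two partners at ωB97M-V/def2-TZVP//B3LYP-D3(BJ)/def2-SVP in the gas phase came out 4.2 kcal/mol too high.

I turn to the atoms around H7. In the product, the former H7 sits on O4, with H7-O4 measuring 0.97 Å at the product end of the path. At the transition state I find H7-O4 measuring 1.15 Å at the transition state. The forecast of 1.17 Å for H7-O4 came out 0.02 Å too long, which counts as a hit. In the reactant, H7 sits on O7, with O7-H7 measuring 0.97 Å at the reactant end of the path. The transition state has O7-H7 measuring 1.24 Å at the transition state. The forecast of 1.25 Å for O7-H7 came out 0.01 Å too long, which counts as a hit. For H1 on the carbon side, the transition state has H1-C1 measuring 1.33 Å and H1-C6 measuring 1.35 Å.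

Now I need a second yardstick. By bond order is meant the Wiberg bond order in the IAO basis, by charge the IAO charge, at B3LYP-D3(BJ)/def2-SVP. The carbon side shows a bond order of 0.47 for H1-C1 at the transition state and a bond order of 0.44 for H1-C6. The oxygen side shows a bond order of 0.39 for O7-H7 and a bond order of 0.48 for H7-O4. The two carbon-oxygen bonds show a bond order of 1.36 for C1-O7 and a bond order of 1.25 for C6-O4. At the transition state, H1-C1 and H1-C6 are about equally far along. At the transition state, H7-O4 and O7-H7 are about equally far along. Along the path H7-O4 and H1-C6 change together. The path has a single stage. I go through the bonds one at a time. H1-C6 has made 48% of its change in bond order at the transition state, and H1-C1 has made 51% of its change in bond order. H7-O4 has made 56% of its change in bond order, and O7-H7 has made 55% of its change in bond order. On average the four forming and breaking bonds stand at 53% of their change in bond order. On the position of the saddle point along the path: the blind forecast that the transition state would be late does not hold: the transition state is central.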